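Look first at what sits around the reacting atoms in `O=[N+]([O-])c1ccc([C:8](=[CH2:5])/[CH:6]=[CH:7]\[CH3:9])cc1`. C8 carries the nitrophenyl ring and the methylene carbon C5. C8 is also joined to C6, and C7 bears the methyl carbon C9 with H9 on it. The product is `O=[N+]([O-])c1ccc(/[C:8]([CH3:5])=[CH:6]/[CH:7]=[CH2:9])cc1`. What has to happen? H9-C9 breaks and H9-C5 forms. C8-C5 drops to a single bond, C6-C8 rises to a double bond, C7-C6 drops to a single bond, and C9-C7 rises to a double bond.

How high would you place the climb from the drawings alone? The forecaster pictured a single cyclic hydrogen shift across the diene, with the hydrogen bridging the two ends. It reasoned that the methyl group already stands on the side of the double bond that the shift needs, so that no isomerization would have to come beforehand. The forecaster expected the hydrogen to stretch away from its carbon ahead of any real bonding to the other end, and it expected the folding of the chain to cost energy as well. The aryl group was thought to stay conjugated throughout, and the forecaster judged that the remote nitro group would matter little for a neutral hydrogen transfer. For the reaction energy, the forecaster reasoned that the added substitution at the aryl-bearing alkene and the release of the cis methyl group should roughly balance the lost internal alkene, which should leave the product somewhat more stable.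

Now you need a convention: what follows is electronic energy at ωB97M-V/def2-TZVP on geometries from B3LYP-D3(BJ)/def2-SVP in the gas phase wherever nothing else is named, with each barrier counted from the reactant at its lowest located minimum. For this saddle point the calculation finds a barrier of 36.9 kcal/mol in electronic energy above the reactant at its lowest located minimum at ωB97M-V/def2-TZVP//B3LYP-D3(BJ)/def2-SVP in the gas phase. On the climb, the blind forecast of 38.0 kcal/mol for the barrier in electronic energy above the reactant at its lowest located minimum at ωB97M-V/def2-TZVP//B3LYP-D3(BJ)/def2-SVP in the gas phase lies 1.1 kcal/mol over the calculated value and counts as a hit. The two sides of the step are separated by a reaction energy in electronic energy between the separate, relaxed molecules of the two sides at ωB97M-V/def2-TZVP//B3LYP-D3(BJ)/def2-SVP in the gas phase that comes to -2.0 kcal/mol. The blind forecast of -3.0 kcal/mol for the reaction energy in electronic energy between the separate, relaxed molecules of the two sides at ωB97M-V/def2-TZVP//B3LYP-D3(BJ)/def2-SVP in the gas phase lies 1.0 kcal/mol under the calculated value and counts as a hit.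

Is that the only number you can call the barrier? Walk through the kinds of energy. With the vibrations in their ground states, you get a barrier of 34.4 kcal/mol in electronic energy with zero-point energy above the reactant at its lowest located minimum at ωB97M-V/def2-TZVP//B3LYP-D3(BJ)/def2-SVP in the gas phase. Next, going from electronic energy to enthalpy at B3LYP-D3(BJ)/def2-SVP in the gas phase lowers the barrier, counted from the reactant at its lowest located minimum, by 3.3 kcal/mol. Then comes a barrier of 35.4 kcal/mol in free energy (harmonic, 1 atm) above the reactant at its lowest located minimum at ωB97M-V/def2-TZVP//B3LYP-D3(BJ)/def2-SVP in the gas phase. What is the treatment of low modes after Grimme? Each vibration's entropy is placed between that of a harmonic oscillator and that of a free rotor, closer to the rotor the softer the vibration, while zero-point energy and enthalpy stay harmonic. With that treatment you have a barrier of 35.2 kcal/mol in free energy (low modes after Grimme, 1 atm) above the reactant at its lowest located minimum at ωB97M-V/def2-TZVP//B3LYP-D3(BJ)/def2-SVP in the gas phase. And the other standard state leaves you with a barrier of 35.2 kcal/mol in free energy (low modes after Grimme, 1 M) above the reactant at its lowest located minimum at ωB97M-V/def2-TZVP//B3LYP-D3(BJ)/def2-SVP in the gas phase.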